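Bonds to make and break, straight off the drawing `[H]/N=[CH:5]\[C:8](=N\[H])[CH:1](C)[CH:4]=O>>C[CH:1]=[C:8]=N.[H]/N=[CH:5]\[CH:4]=O`: C4-C5 forms, while C1-C4 and C8-C5 break. C1-C8 rises to a double bond in the same step. The steps of its class are taken from two public data sets and computed anew: those in which the same pattern of bonds between the same elements forms, breaks and changes in order. The reactant `[H]/N=[CH:5]\[C:8](=N\[H])[CH:1](C)[CH:4]=O` is one neutral molecule with no ring, and its carbon backbone runs C5, C8, C1, C4. C5 is an imine carbon: it carries one hydrogen and a double bond to a nitrogen that bears one hydrogen. C8, the next atom along, is a second imine carbon with the same kind of nitrogen; it carries no hydrogen, and its two carbon neighbours are C5 and C1. C1 carries a hydrogen and a methyl group beside its bonds to C8 and C4. C4 is the aldehyde carbon, with one hydrogen and a double bond to oxygen. So C5 and C4 are the two ends of the backbone, with C8 and C1 between them. Counting atoms: the reactant has five carbons, two nitrogens and one oxygen; three carbons and one nitrogen go to one product, and two carbons, one nitrogen and the oxygen go to the other. One molecule gives two. The new bond C4-C5 makes `[H]/N=[CH:5]\[CH:4]=O`, an imine aldehyde. The other product, `C[CH:1]=[C:8]=N`, is a ketenimine: C8 now bears double bonds to C1 and to its nitrogen, and C1 bears the methyl group and its hydrogen. Each hydrogen stays on the atom that holds it in the reactant, and both products are neutral as drawn. At the saddle point the reacting atoms form a ring of four atoms, C1, C8, C5 and C4. Both barriers are electronic energies in the gas phase, counted from the minimum at the reactant end of the path, on geometries from B3LYP-D3(BJ)/def2-SVP. The barrier of this step: 83.9 kcal/mol at B3LYP/def2-SVP; 84.5 kcal/mol at B3LYP-D3(BJ)/def2-SVP; the move, +0.6 kcal/mol. Its class, 413 steps computed alike, has a median of -0.5 kcal/mol for that change, with eight of ten from -1.3 kcal/mol to +0.1 kcal/mol: this step lies over the upper end of that span. A small median move, -0.5 kcal/mol: what counts on a next step of this class computed alike is the allowance, 0.8 kcal/mol around the barrier at B3LYP/def2-SVP with the median added: it held in eight of ten or more of these steps. For this step the sum did not come within the allowance: 83.4 kcal/mol, 1.1 kcal/mol from its barrier at B3LYP-D3(BJ)/def2-SVP; without the median added the miss is 0.6 kcal/mol; this step is one of the 413 steps counted.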